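Which bonds change in the step `C/[N:7]=[C:2](C)/[CH:8]=[C:1](/Cl)[CH3:5]>>C[NH:7]/[C:2](C)=[CH:8]\[C:1](Cl)=[CH2:5]`, and where does this step stand in its class?

C5 is a methyl carbon that carries H5 and is bound to C1, and C1 also bears the chlorine atom; C8, with its one hydrogen, links C1 to C2; C2 carries a methyl group, and N7 carries another. As drawn, from left to right, this step is a [1,5] sigmatropic shift of hydrogen from a methyl group, cis to the imine carbon and facing the lone pair of nitrogen, to the nitrogen of a 1-azadiene, giving a dienamine. The reactant is an imine with a chlorinated alkene on its carbon C2. The product is a dienamine with the former H5 on N7 and a methylene end at C5. H5 passes from C5 to N7: the H5-N7 bond is new on the product side, and the H5-C5 bond is gone. C5-C1 rises to a double bond, as does C8-C2, while C1-C8 and C2-N7 each drop to a single bond.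

Each reaction energy is taken between the reactant and the product, each at its lowest located minimum; one set of geometries, optimised at B3LYP-D3(BJ)/def2-SVP, serves both levels; the energies are electronic, in the gas phase. This step's reaction energy is 1.7 kcal/mol at M06-2X/def2-TZVP and 3.1 kcal/mol at ωB97M-V/def2-TZVP; that is a shift of +1.4 kcal/mol. Among the 193 steps counted for this class, the shift has a median of +1.1 kcal/mol, eight of ten from +0.6 kcal/mol to +1.5 kcal/mol; among those counted, this step lies inside that span. On a further step of the class, add 1.1 kcal/mol to the value at M06-2X/def2-TZVP, and the result estimates that step's reaction energy at ωB97M-V/def2-TZVP, usually to within 0.5 kcal/mol, that span's farthest reach from its median; the margin tells how well the one level can stand in for the other in this class, not how accurate either is. For this step the rule yields 1.7 kcal/mol plus 1.1 kcal/mol, that is 2.8 kcal/mol, against 3.1 kcal/mol at ωB97M-V/def2-TZVP; the two values lie 0.3 kcal/mol apart, inside the margin; without the median shift the two values lie 1.4 kcal/mol apart.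

How often such an estimate holds was counted on some computed cases of the class; for further cases it may hold less often.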